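Which bonds are made and broken in the step `C[N+:8](=[CH2:4])[CH-:6]/[CH:7]=[C:3](/c1ccccn1)[CH3:1]>>C[N:8]([CH3:4])/[CH:6]=[CH:7]\[C:3](c1ccccn1)=[CH2:1]`, and what stands on each side as drawn? H1-C4 forms and H1-C1 breaks. The step drawn here, read from left to right, is a [1,6] shift of hydrogen from a methyl group, cis to the dipole on the far carbon of the vinyl group, to the methylene end of a vinyl azomethine ylide, giving an N-methyl-1-aminodiene. The reactant carries two opposite formal charges in one molecule: the plus charge on N8 and the minus charge on C6. N8 has a double bond to C4, a carbon with two hydrogens. C6 has one hydrogen, and C3-C7 is drawn as a double bond. C1 is a methyl carbon on C3, and H1 is one of its three hydrogens. C3 also bears a pyridine ring, attached through the ring carbon next to the ring nitrogen. This ring is drawn trans to C6 across C3-C7, with C1 cis to C6. The product is an uncharged molecule with no formal charge on any atom. N8-C4 drops to a single bond, and C4 is a methyl carbon with the former H1 as one of its three hydrogens. C1-C3 rises to a double bond, with two hydrogens on C1. C3-C7 drops to a single bond. C7-C6 rises to a double bond, drawn with N8 and C3 cis across it. The diene of the product is made up of C1, C3, C7 and C6, and N8 is an amine nitrogen at its C6 end. Both reaction energies are differences between the reactant and the product, each at its lowest located minimum, product side less reactant side; energies, geometries and harmonic frequencies alike come from B3LYP-D3(BJ)/def2-SVP, gas phase; in this class one molecule becomes another; each species counts as an ideal gas at 1 atm, 298.15 K; what is called the entropy term is minus the temperature times the change of entropy: plus where entropy is lost, minus where it is gained. In electronic energy the reaction energy is -13.9 kcal/mol, in free energy -13.5 kcal/mol: this step's correction comes to +0.4 kcal/mol. +0.1 kcal/mol is the entropy term by itself: with the count of molecules unchanged, translation carries over and rotation nearly so; zero-point energy and thermal enthalpy make up the other +0.3 kcal/mol of the correction. Class aside, over 17,607 computed steps in which one molecule becomes another, none larger than 26 non-hydrogen atoms, the corrections centre on a median of +0.1 kcal/mol, with four in five between -1.6 kcal/mol and +3.1 kcal/mol; where no class is known, the rule by the count of molecules adds nothing to the electronic reaction energy; keep a margin of 3.0 kcal/mol. Taken by itself, this class has 127 counted steps with a median correction of +1.4 kcal/mol, and +0.3 kcal/mol to +2.5 kcal/mol holds four in five; the step told here stands inside that range. The class's own rule puts the reaction energy in free energy of a further step of the class at its electronic reaction energy plus 1.4 kcal/mol, margin 1.1 kcal/mol (how far that range reaches from its median: at least four in five of the counted steps stay within that margin); the two margins come from how far the corrections scatter; the error of the level itself is in neither; 1.1 kcal/mol on a median correction of 1.4 kcal/mol: more than half: what the class adds for a further step is the direction of the correction more than a number. Worked on this step, the rule by the count of molecules keeps -13.9 kcal/mol; the calculation has -13.5 kcal/mol; the two lie 0.4 kcal/mol apart, inside the count's margin of 3.0 kcal/mol. The class's rule yields -13.9 kcal/mol plus 1.4 kcal/mol, that is -12.5 kcal/mol, and leaves 1.0 kcal/mol to the computed -13.5 kcal/mol: inside the class's margin of 1.1 kcal/mol; the nearer estimate is the one by the count of molecules.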